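`C[C:4]1(C)[N:3]=[N:9][C:7](CC#N)(CC#N)[S:5]1`

You have two bonds to break here, C4-N3 and N9-C7, in `C[C:4]1(C)[N:3]=[N:9][C:7](CC#N)(CC#N)[S:5]1>>C[C:4](C)=[S+:5][C-:7](CC#N)CC#N.[N:3]#[N:9]`. The step drawn here, read from left to right, is a loss of dinitrogen from a 2,5-dihydro-1,3,4-thiadiazole to a reactive thiocarbonyl ylide, which goes on to a thiirane in the Barton-Kellogg olefination. What stands on the left? One molecule, `C[C:4]1(C)[N:3]=[N:9][C:7](CC#N)(CC#N)[S:5]1`, a five-membered ring with the atoms C4, N3, N9, C7 and S5 in that sequence, and a double bond between N3 and N9. What sits at the two carbons that lose their bonds to nitrogen? C4 carries two methyl groups, and C7 carries two cyanomethyl groups. Neither ring carbon bears a hydrogen.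

And what stands on the right? Two molecules. One is `[N:3]#[N:9]`, dinitrogen, made of N3 and N9, the two nitrogen atoms of the ring. N3-N9 rises to a triple bond. The other molecule is `C[C:4](C)=[S+:5][C-:7](CC#N)CC#N`, an open chain with S5 between C4 and C7. Which bonds are new on the right? You will find no new pair of atoms joined, as every bonded pair there was already bonded on the left. C4-S5 rises to a double bond. Now count the charges. S5 bears a formal positive charge and C7 a formal negative charge, and the ylide as drawn is neutral overall, as is the ring on the left.

The class is one in which one molecule becomes two; the geometries, the harmonic frequencies and the energies all come from one level, B3LYP-D3(BJ)/def2-SVP in the gas phase; the two reaction energies told here are taken between the separate, relaxed molecules of the two sides, as the product side's energy less the reactant side's; each species counts as an ideal gas at 1 atm, 298.15 K. For this step the calculation gives a reaction energy of 17.0 kcal/mol in electronic energy and of 0.6 kcal/mol in free energy: its correction is -16.4 kcal/mol. The entropy term alone comes to -13.9 kcal/mol: two molecules move and turn freely where one did, and what was vibration is now free motion; the remaining -2.5 kcal/mol of the correction comes from zero-point energy and thermal enthalpy. Over all 8,144 computed steps in which one molecule becomes two, whatever their class, none larger than 24 non-hydrogen atoms, the corrections centre on a median of -15.1 kcal/mol, with four in five between -17.1 kcal/mol and -13.3 kcal/mol; so a step of no known class is estimated by its electronic reaction energy less 15.1 kcal/mol, with 2.0 kcal/mol as the margin. The margin is too narrow for some kinds of splitting, though, which take off about 18 kcal/mol. In this class by itself 31 steps are counted: a median correction of -15.2 kcal/mol, with four in five from -16.4 kcal/mol to -14.6 kcal/mol; this step's own correction lies at the lower end of that range. The finer rule puts the reaction energy in free energy of a further step of the class at its electronic reaction energy less 15.2 kcal/mol, margin 1.2 kcal/mol (how far that range reaches from its median); a margin here is on the correction alone, not on the reaction energy's own accuracy. For this step the coarser estimate is 1.9 kcal/mol, the computed value 0.6 kcal/mol: 1.3 kcal/mol away, inside the coarser rule's margin of 2.0 kcal/mol. With the class's median instead, 17.0 kcal/mol less 15.2 kcal/mol makes 1.8 kcal/mol, 1.2 kcal/mol away from the computed 0.6 kcal/mol, inside the class's margin of 1.2 kcal/mol; of the two the class's rule lands nearer. This step's electronic reaction energy is better taken from ωB97M-V/def2-TZVP, which on the same geometries gives +13.1 kcal/mol. In free energy that makes -3.3 kcal/mol, which is downhill, not uphill.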